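Student: Here is the step: `CC(C)(C)OC(=O)[C@@:4]1(C)[CH2:7][C:5](=O)[O:2]1>>CC(C)(C)OC(=O)[C:4](C)=[CH2:7].O=[C:5]=[O:2]`. As drawn, from left to right, this step is a loss of carbon dioxide from a beta-lactone ([2+2] cycloreversion to an alkene). Which bonds change in it, and between which atoms?

Tutor: Two bonds have to break, C7-C5 and C4-O2. C7-C4 rises to a double bond, and O2-C5 rises to a double bond. All four labelled atoms belong to the four-membered ring of the reactant, in the order C4, C7, C5, O2. C5 is the carbonyl carbon of that ring, with a doubly bonded oxygen outside it. C7 is a methylene carbon with two hydrogens. C4 is a stereocentre and carries two groups outside the ring: a methyl group and a tert-butyl ester group, joined through its carbonyl carbon. Two molecules come out of the step. One is carbon dioxide, made up of C5, O2 and the carbonyl oxygen on C5. The other is an alkene with C7 as its methylene end. That alkene has no stereocentre.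

No structure was relaxed in a solvent model: each such model acts on the gas-phase geometries as they are; the level is B3LYP-D3(BJ)/def2-SVP throughout, and the kind of energy is electronic; each barrier stands above the reactant at its lowest located minimum. From the gas phase to a conductor-like polarizable continuum model of acetonitrile this step's barrier goes from 34.4 kcal/mol to 32.7 kcal/mol; the shift with the change of medium is -1.7 kcal/mol. Across the 172 steps counted in this class, the median of the shifts is -4.1 kcal/mol, and -6.8 kcal/mol to -0.6 kcal/mol is the span of eight in ten; this step belongs to those counted and lies within that span. Where a further step of this class comes in, the barrier in the gas phase less 4.1 kcal/mol serves as the estimate of the one in the conductor-like model of acetonitrile, the margin being 3.5 kcal/mol (so far does the span reach from its median); such a margin leaves the continuum model's own error aside; the margin of this class is larger than half of its median shift (3.5 kcal/mol against 4.1 kcal/mol): in eight of ten counted steps the barrier shifts the same way, by -6.8 kcal/mol at one end and -0.6 kcal/mol at the other. Worked through for this step, 34.4 kcal/mol less 4.1 kcal/mol equals 30.3 kcal/mol, and the calculation in the conductor-like model of acetonitrile has 32.7 kcal/mol, a distance of 2.4 kcal/mol, inside the margin; with nothing taken off the gap would be 1.7 kcal/mol: on this step the rule does worse than leaving the barrier as it is.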